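`C[Si](C)(C)[C@@H:1]1[C:7](=O)[CH:2]=[C:8]1c1ccncc1`

The bonds to be made and broken are read off C1, C2, C7 and C8 in `C[Si](C)(C)[C@@H:1]1[C:7](=O)[CH:2]=[C:8]1c1ccncc1>>C[Si](C)(C)/[CH:1]=[C:8](/c1ccncc1)[CH:2]=[C:7]=O`. As drawn, from left to right, this step is an electrocyclic ring opening of a cyclobutenone to a vinylketene. The reactant, `C[Si](C)(C)[C@@H:1]1[C:7](=O)[CH:2]=[C:8]1c1ccncc1`, holds a four-membered all-carbon ring with a ketone carbonyl and one ring double bond. The product, `C[Si](C)(C)/[CH:1]=[C:8](\[CH:2]=[C:7]=O)c1ccncc1`, holds an open carbon chain that ends in a ketene unit, with the oxygen on C7. C7-C1 breaks, and it is the one connection between atoms that is gone on the product side. No pair of atoms is newly joined; what is new on the product side is two double bonds between atoms that were already bonded. C8-C1 rises to a double bond, so C1 and C8 become the two carbons of an alkene. C7-C2 rises to a double bond, and C7 then carries two double bonds, one to C2 and one to its oxygen. C2-C8 drops to a single bond and links the alkene to the ketene unit. In the reactant, C1 bears a trimethylsilyl group and a hydrogen and is drawn as a stereocentre; in the product it is an alkene carbon. C8 bears a pyridine ring, attached through the carbon para to the ring nitrogen. Across C8-C1 the product is drawn with a defined geometry: the trimethylsilyl group is cis to C2 and trans to the pyridine ring. The class is one in which one molecule becomes another; a reaction energy here is the product side's energy less the reactant side's, taken between the reactant and the product, each at its lowest located minimum; everything here is at B3LYP-D3(BJ)/def2-SVP in the gas phase, the geometries and harmonic frequencies too; 298.15 K, every species an ideal gas at 1 atm. The electronic reaction energy of this step, 1.1 kcal/mol, becomes -0.9 kcal/mol in free energy: the correction amounts to -2.0 kcal/mol. By itself the entropy term is -1.5 kcal/mol: no molecule is gained or lost, so little free motion is traded for vibration or back; the remaining -0.5 kcal/mol of the correction comes from zero-point energy and thermal enthalpy. Across all classes, over 14,077 computed steps in which one molecule becomes another (none larger than 26 non-hydrogen atoms), the median of the corrections is 0.0 kcal/mol and four in five fall between -1.7 kcal/mol and +2.8 kcal/mol; for a step whose class is not counted, that gives: the electronic reaction energy as it stands, margin 2.8 kcal/mol. Counting this class alone, 919 steps give a median correction of -1.8 kcal/mol, four in five between -2.7 kcal/mol and -0.9 kcal/mol; this step's own correction lies inside that range. The reaction energy in free energy of a further step of this class is estimated by its electronic reaction energy less 1.8 kcal/mol, the margin being 0.9 kcal/mol, as far as that range reaches from the median; a margin here is on the correction alone, not on the reaction energy's own accuracy. This step by the coarser rule: 1.1 kcal/mol unchanged, against -0.9 kcal/mol from the calculation, a gap of 2.0 kcal/mol, inside that rule's margin of 2.8 kcal/mol. With the class known, 1.1 kcal/mol less 1.8 kcal/mol comes to -0.7 kcal/mol, which leaves 0.2 kcal/mol to the computed -0.9 kcal/mol, inside the class's margin of 0.9 kcal/mol; of the two the class's rule lands nearer.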